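`C/[C:2](=[CH:5]/[C:9](c1ccoc1)=[O:6])[O:3][CH:4]=O`

Student: I have one saddle point and several levels of theory. How far does the barrier differ from level to level?

Tutor: Let us work through a concrete step, starting with the groups on the structures. C2 carries a methyl group and the oxygen O3, and O3 carries the formyl carbon C4. C2 is doubly bonded to C5, a carbon with one hydrogen. C5 is joined to the carbonyl carbon C9, which bears a furan ring and the carbonyl oxygen O6. Here is the reaction as drawn: `C/[C:2](=[CH:5]/[C:9](c1ccoc1)=[O:6])[O:3][CH:4]=O>>C[C:2](/[CH:5]=[C:9](/c1ccoc1)[O:6][CH:4]=O)=[O:3]`

Compare the two sides atom by atom. O6-C4 forms and O3-C4 breaks. C2-O3 rises to a double bond, and so does C9-C5. O6-C9 and C5-C2 each drop to a single bond. As drawn, from left to right, this step is a 1,5-shift of an acyl group between the two oxygens of an enol ester of a 1,3-dicarbonyl compound.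

Now to your question. The saddle point and the minima on both sides were optimised at B3LYP-D3(BJ)/def2-SVP, in gas phase. Every other level here is a single point on those geometries: a new energy is taken while the structures stay as they are. That leaves three questions. How high is the barrier at the geometry's own level? What does each of the other two levels give? And what separates the two sides of the step?

A word on the convention: barriers are counted from the reactant at its lowest located minimum; unless something else is named they are given in electronic energy, in the gas phase, at B3LYP-D3(BJ)/def2-SVP. The geometry's own level gives a 10.4 kcal/mol barrier in electronic energy above the reactant at its lowest located minimum at B3LYP-D3(BJ)/def2-SVP in the gas phase. The first single point gives a 13.5 kcal/mol barrier in electronic energy above the reactant at its lowest located minimum at M06-2X/6-31G(d)//B3LYP-D3(BJ)/def2-SVP in the gas phase. The second single point gives a 12.4 kcal/mol barrier in electronic energy above the reactant at its lowest located minimum at ωB97X-D/def2-SVP//B3LYP-D3(BJ)/def2-SVP in the gas phase.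

Now take the two sides of the step, starting again from the geometry's own level. The calculation has a reaction energy in electronic energy between the separate, relaxed molecules of the two sides at B3LYP-D3(BJ)/def2-SVP in the gas phase that comes to 0.0 kcal/mol. The first single point brings a reaction energy in electronic energy between the separate, relaxed molecules of the two sides at M06-2X/6-31G(d)//B3LYP-D3(BJ)/def2-SVP in the gas phase that comes to 0.2 kcal/mol. The second brings a reaction energy in electronic energy between the separate, relaxed molecules of the two sides at ωB97X-D/def2-SVP//B3LYP-D3(BJ)/def2-SVP in the gas phase that comes to 0.5 kcal/mol.

Back to the barrier, to answer your question directly, with the levels in the same order. Which way does each shift go, and by how much? For the first single point, in electronic energy in the gas phase, the change from B3LYP-D3(BJ)/def2-SVP to M06-2X/6-31G(d)//B3LYP-D3(BJ)/def2-SVP raises the barrier, counted from the reactant at its lowest located minimum, by 3.1 kcal/mol. For the second, in electronic energy in the gas phase, the change from B3LYP-D3(BJ)/def2-SVP to ωB97X-D/def2-SVP//B3LYP-D3(BJ)/def2-SVP raises the barrier, counted from the reactant at its lowest located minimum, by 2.0 kcal/mol.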